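`[H]/[N:8]=[C:4](\C)[C:7](=[O:2])[NH:5]O`

Four atoms carry this step, and at the saddle point they close a ring: N8, C4, C7 and N5. Before any number, what do the structures say? The reactant `[H]/[N:8]=[C:4](\C)[C:7](=[O:2])[NH:5]O` has an imine nitrogen N8 doubly bonded to C4. C4 bears a methyl group and the carbonyl carbon C7. C7 holds O2 and the nitrogen N5, and N5 carries a hydroxyl group. In the product `C[C:4]([NH:8][NH:5]O)=[C:7]=[O:2]`, N5 sits on N8. So N5-C7 breaks and N5-N8 forms: the hydroxyl-bearing nitrogen moves from one end of the chain N8, C4, C7 to the other. C4-N8 drops to a single bond, and C7-C4 rises to a double bond, which leaves C7 doubly bonded on both sides, to C4 and to O2.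

That is what the drawings give. What has to be known next? How high is the saddle point above the reactant? How much does that height depend on the level at which it is evaluated? A barrier means nothing until its terms are fixed, and here energies are given in electronic energy at B3LYP-D3(BJ)/def2-SVP in the gas phase, unless something else is named, and a barrier is counted from the minimum at the reactant end of the path. The saddle point and the minima on either side of it were optimised at B3LYP-D3(BJ)/def2-SVP; the other levels are single points on those geometries.

At the geometry's own level the calculation gives a barrier of 85.2 kcal/mol in electronic energy above the minimum at the reactant end of the path at B3LYP-D3(BJ)/def2-SVP in the gas phase. What does the same functional give when its dispersion term is left out? The calculation gives a barrier of 85.2 kcal/mol in electronic energy above the minimum at the reactant end of the path at B3LYP/def2-SVP//B3LYP-D3(BJ)/def2-SVP in the gas phase. What of the next functional, with its own basis set? There the calculation gives a barrier of 89.5 kcal/mol in electronic energy above the minimum at the reactant end of the path at M06-2X/def2-TZVP//B3LYP-D3(BJ)/def2-SVP in the gas phase. For the last functional it gives a barrier of 88.1 kcal/mol in electronic energy above the minimum at the reactant end of the path at ωB97M-V/def2-TZVP//B3LYP-D3(BJ)/def2-SVP in the gas phase.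

And where does the step end in energy? At the geometry's own level the calculation gives a reaction energy of 54.0 kcal/mol in electronic energy between the minima at the two ends of the path at B3LYP-D3(BJ)/def2-SVP in the gas phase. The three single-point levels come next, in the same order. The calculation gives a reaction energy of 53.3 kcal/mol in electronic energy between the minima at the two ends of the path at B3LYP/def2-SVP//B3LYP-D3(BJ)/def2-SVP in the gas phase. Then comes a reaction energy of 52.6 kcal/mol in electronic energy between the minima at the two ends of the path at M06-2X/def2-TZVP//B3LYP-D3(BJ)/def2-SVP in the gas phase. Then comes a reaction energy of 52.8 kcal/mol in electronic energy between the minima at the two ends of the path at ωB97M-V/def2-TZVP//B3LYP-D3(BJ)/def2-SVP in the gas phase.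

How does each barrier stand against that of the geometry's own level? According to the calculation, going from B3LYP-D3(BJ)/def2-SVP to B3LYP/def2-SVP//B3LYP-D3(BJ)/def2-SVP, in electronic energy in the gas phase, moves the barrier, counted from the minimum at the reactant end of the path, by 0.1 kcal/mol, which counts as about the same. For the second level, going from B3LYP-D3(BJ)/def2-SVP to M06-2X/def2-TZVP//B3LYP-D3(BJ)/def2-SVP, in electronic energy in the gas phase, raises the barrier, counted from the minimum at the reactant end of the path, by 4.3 kcal/mol. For the third, going from B3LYP-D3(BJ)/def2-SVP to ωB97M-V/def2-TZVP//B3LYP-D3(BJ)/def2-SVP, in electronic energy in the gas phase, raises the barrier, counted from the minimum at the reactant end of the path, by 2.8 kcal/mol.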